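`Cl[c:3]1o[cH:2][cH:4][cH:6]1.F[B-](F)(F)/[O+]=C/[CH:8]=[CH:1]/C(F)(F)F`

The bonds that change lie in a ring of six reacting atoms: C3, C6, C4 and C2 of the furan `Clc1ccco1`, and C8 and C1 of the alkene in `F[B-](F)(F)/[O+]=C/C=C/C(F)(F)F`, whose carbonyl oxygen carries a trifluoroborate unit. Written with labels, the step is `Cl[c:3]1o[cH:2][cH:4][cH:6]1.F[B-](F)(F)/[O+]=C/[CH:8]=[CH:1]/C(F)(F)F>>F[B-](F)(F)/[O+]=C/[C@@H:8]1[C@@H:2]2O[C@@:3](Cl)([CH:6]=[CH:4]2)[C@H:1]1C(F)(F)F`. As drawn, C3-C1 forms and C2-C8 forms. C3-C6 and C4-C2 each drop to a single bond, C1-C8 drops to a single bond, and C6-C4 rises to a double bond. The product `F[B-](F)(F)/[O+]=C/[C@H:8]1[C@H:1](C(F)(F)F)[C@:3]2(Cl)[CH:6]=[CH:4][C@H:2]1O2` is an oxygen-bridged bicycle with chlorine on the bridgehead C3 and the trifluoromethyl group on C1. The saddle point located for this case is the exo one, with the enal s-trans and boron anti.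

How high does this saddle point stand, and how does the answer depend on what is being counted? A convention comes before any figure: energies are given in electronic energy at ωB97M-V/def2-TZVP//B3LYP-D3(BJ)/def2-SVP in the gas phase, unless something else is named, and a barrier is counted from the separated molecules. On that footing the calculation finds an 8.0 kcal/mol barrier in electronic energy above the separated molecules at ωB97M-V/def2-TZVP//B3LYP-D3(BJ)/def2-SVP in the gas phase.

The kind of energy is varied next. Zero-point energy is the vibrational energy that a molecule keeps even in its lowest vibrational state. With it included, the same saddle point shows a 9.5 kcal/mol barrier in electronic energy with zero-point energy above the separated molecules at ωB97M-V/def2-TZVP//B3LYP-D3(BJ)/def2-SVP in the gas phase. The thermal terms lead on to an 8.5 kcal/mol barrier in enthalpy above the separated molecules at ωB97M-V/def2-TZVP//B3LYP-D3(BJ)/def2-SVP in the gas phase. For the free energy the computed value is a 24.8 kcal/mol barrier in free energy (harmonic, 1 atm) above the separated molecules at ωB97M-V/def2-TZVP//B3LYP-D3(BJ)/def2-SVP in the gas phase. In terms of the shift itself, going from electronic energy to free energy (harmonic, 1 atm) at B3LYP-D3(BJ)/def2-SVP in the gas phase raises the barrier, counted from the separated molecules, by 16.9 kcal/mol. What does the treatment of the low modes change? It gives a 24.9 kcal/mol barrier in free energy (low modes after Grimme, 1 atm) above the separated molecules at ωB97M-V/def2-TZVP//B3LYP-D3(BJ)/def2-SVP in the gas phase.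

The level of theory is the second variable, with the geometries kept fixed. Set side by side, the barrier in electronic energy above the separated molecules in the gas phase, always with the saddle point and the minima on both sides as optimised at B3LYP-D3(BJ)/def2-SVP, comes to 1.9 kcal/mol at B3LYP-D3(BJ)/def2-SVP, 4.2 kcal/mol at M06-2X/6-311+G(d,p), 7.3 kcal/mol at ωB97X-D/6-311+G(d,p), 11.3 kcal/mol at ωB97X-D/def2-TZVP and 8.0 kcal/mol at ωB97M-V/def2-TZVP. Against the geometry's own level, going from B3LYP-D3(BJ)/def2-SVP to M06-2X/6-311+G(d,p)//B3LYP-D3(BJ)/def2-SVP, in electronic energy in the gas phase, raises the barrier, counted from the separated molecules, by 2.3 kcal/mol. Likewise, going from B3LYP-D3(BJ)/def2-SVP to ωB97X-D/6-311+G(d,p)//B3LYP-D3(BJ)/def2-SVP, in electronic energy in the gas phase, raises the barrier, counted from the separated molecules, by 5.4 kcal/mol. With the other basis set for that functional, going from B3LYP-D3(BJ)/def2-SVP to ωB97X-D/def2-TZVP//B3LYP-D3(BJ)/def2-SVP, in electronic energy in the gas phase, raises the barrier, counted from the separated molecules, by 9.4 kcal/mol.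

The standard state remains, and for the harmonic treatment it yields a 22.9 kcal/mol barrier in free energy (harmonic, 1 M) above the separated molecules at ωB97M-V/def2-TZVP//B3LYP-D3(BJ)/def2-SVP in the gas phase.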